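Which bonds have to be made, and which broken, between the labelled atoms of `C[C:8]#[N+:5][CH2-:7].C/[CH:1]=[CH:9]/C=O>>C[C:8]1=[N:5][CH2:7][C@@H:1](C)[C@@H:9]1C=O`? As drawn, from left to right, this step is a 1,3-dipolar cycloaddition of a nitrile ylide to an alkene. You make two bonds here: C8-C9 forms and C7-C1 forms, both of them new carbon-carbon bonds. Does any bond break outright? None does: every atom stays attached to its old neighbours, and the change inside the alkene is one of bond order.

Now look at what you start from. Take `[CH2-:7][N+:5]#[C:8]C`. Its nitrogen, N5, carries the formal positive charge and stands between the two carbons that react. C7 is a methylene end with two hydrogens, and it carries the formal negative charge. C8 has no hydrogen; it bears a methyl group and a triple bond to the nitrogen.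

What about the other molecule? `C/[CH:1]=[CH:9]/C=O` is an unsaturated aldehyde, drawn as the trans alkene, and C9 and C1 are the two alkene carbons. C1 bears a methyl group and one hydrogen. C9 bears the aldehyde group and one hydrogen.

So how do the ends pair up? The methylene end C7 joins C1, the carbon with the methyl group, and C8 joins C9, the carbon with the aldehyde group. C9-C1 drops to a single bond.

What is new in `C[C:8]1=[N:5][CH2:7][C@@H:1](C)[C@@H:9]1C=O`? It has a five-membered ring of C8, N5, C7, C1 and C9, with one carbon-nitrogen double bond in the ring and no formal charge on any atom. C1 and C9 are now stereocentres.

Geometries from B3LYP-D3(BJ)/def2-SVP; on them electronic energies in the gas phase, barriers from the complex of the two partners. Counted from the separated molecules this step's barrier at B3LYP-D3(BJ)/def2-SVP is negative, -2.1 kcal/mol: the two first bind to a complex 6.6 kcal/mol below them, and the saddle point still lies below where they started; so the barriers here count from that complex. One caution: in a basis of this size each partner borrows the other's basis functions once the two are close, which lowers the complex and the transition state by a few kcal/mol against the separated molecules (basis-set superposition). 4.5 kcal/mol at B3LYP-D3(BJ)/def2-SVP, 5.6 kcal/mol at ωB97M-V/def2-TZVP: this step's barrier moves by +1.1 kcal/mol between the two. Among the 193 steps of its class computed alike the median move is +1.3 kcal/mol; between +0.5 kcal/mol and +1.9 kcal/mol lie eight of ten: this step lies inside that span. Add the class's median to a barrier at B3LYP-D3(BJ)/def2-SVP: in eight of ten or more of these steps the sum lay within 0.8 kcal/mol of the barrier at ωB97M-V/def2-TZVP; on a next step of the class allow for as much. For this step too the sum came within the allowance: 5.8 kcal/mol, 0.2 kcal/mol from its barrier at ωB97M-V/def2-TZVP; taken as it is, the barrier at B3LYP-D3(BJ)/def2-SVP misses that at ωB97M-V/def2-TZVP by 1.1 kcal/mol; this step is itself among the 193 steps counted.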